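As drawn, the diene `Cl[C:1]([CH:8]=[CH2:2])=[CH2:5]` carries a chlorine on C1, an inner carbon of the four-carbon chain, while its ends C2 and C5 are plain methylene groups. In the partner `C=CC(=O)[CH:6]=[CH2:7]`, C6 is bonded to the carbonyl carbon and C7 is a methylene end; a second vinyl group on the far side of the carbonyl takes no part. The product `C=CC(=O)[C@H:6]1[CH2:2][CH:8]=[C:1](Cl)[CH2:5][CH2:7]1` has the new bonds C2-C6 and C5-C7. C8-C1 rises to a double bond while C1-C5, C2-C8 and C6-C7 drop to single bonds, and the acyl group stays on C6 of the cyclohexene. The reacting atoms form a ring of six at an exo saddle point.

The forecaster reasoned that the carbonyl group draws electron density out of the reacting alkene and should bring the barrier down. It thought the chlorine would perturb the diene only weakly. The forecaster judged this orientation of chlorine and acyl group to be the poorer of the two possible ones (probably a mistake, since this "para" orientation is normally the preferred one), and it expected the exo approach to cost something as well. For the reaction energy, the forecaster argued that the trade of two pi bonds for two sigma bonds should release much energy.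

For all energies that come next, the level is ωB97M-V/def2-TZVP//B3LYP-D3(BJ)/def2-SVP in the gas phase and the energies are given in electronic energy, unless something else is named; a barrier is counted from the separated molecules. For the climb to the saddle point the calculation finds a barrier in electronic energy above the separated molecules at ωB97M-V/def2-TZVP//B3LYP-D3(BJ)/def2-SVP in the gas phase that comes to 14.7 kcal/mol. On this quantity, the blind forecast of 17.5 kcal/mol for the barrier in electronic energy above the separated molecules at ωB97M-V/def2-TZVP//B3LYP-D3(BJ)/def2-SVP in the gas phase lies 2.8 kcal/mol over the calculated value. Across the whole step the result is a reaction energy of -48.1 kcal/mol in electronic energy between the separate, relaxed molecules of the two sides at ωB97M-V/def2-TZVP//B3LYP-D3(BJ)/def2-SVP in the gas phase. The blind forecast of -38.5 kcal/mol for the reaction energy in electronic energy between the separate, relaxed molecules of the two sides at ωB97M-V/def2-TZVP//B3LYP-D3(BJ)/def2-SVP in the gas phase lies 9.6 kcal/mol over the calculated value.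

The same saddle point can be quoted in other kinds of energy. With vibrations at rest included, it has a barrier in electronic energy with zero-point energy above the separated molecules at ωB97M-V/def2-TZVP//B3LYP-D3(BJ)/def2-SVP in the gas phase that comes to 16.5 kcal/mol, and the thermal terms give a barrier in enthalpy above the separated molecules at ωB97M-V/def2-TZVP//B3LYP-D3(BJ)/def2-SVP in the gas phase that comes to 15.8 kcal/mol. The free energy of activation is the difference in free energy between the saddle point and the chosen starting point, at a stated temperature and standard state. In the harmonic treatment the computed value is a barrier in free energy (harmonic, 1 atm) above the separated molecules at ωB97M-V/def2-TZVP//B3LYP-D3(BJ)/def2-SVP in the gas phase that comes to 29.0 kcal/mol. Treating the low modes differently leads to a barrier in free energy (low modes after Grimme, 1 atm) above the separated molecules at ωB97M-V/def2-TZVP//B3LYP-D3(BJ)/def2-SVP in the gas phase that comes to 29.7 kcal/mol, and a change of standard state to a barrier in free energy (low modes after Grimme, 1 M) above the separated molecules at ωB97M-V/def2-TZVP//B3LYP-D3(BJ)/def2-SVP in the gas phase that comes to 27.8 kcal/mol.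

There remains the starting point of the count. Taking the complex as zero, one obtains a barrier in electronic energy above the complex of the two partners at ωB97M-V/def2-TZVP//B3LYP-D3(BJ)/def2-SVP in the gas phase that comes to 17.2 kcal/mol.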